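`CC(=O)N(C)c1cc(C)[n:6][c:2]([N:8]=[N+:1]=[N-:3])c1`

An azide chain sits on C2 of a pyridine ring, with N8 bonded to C2, then N1, then the terminal N3. The ring nitrogen N6 is bonded to C2. The other neighbour of N6 carries a methyl group, and the ring carbon para to N6 bears an amide nitrogen with a methyl and an acetyl group on it. The step as drawn is `CC(=O)N(C)c1cc(C)[n:6][c:2]([N:8]=[N+:1]=[N-:3])c1>>CC(=O)N(C)c1cc(C)[n:6]2[c:2](c1)[n:8][n:1][n:3]2`. One new bond appears in the drawing, N6-N3, and no bond breaks. The product carries a five-membered ring fused to the six-membered one.

The step drawn here, read from left to right, is an azide-tetrazole ring closure.

What should the closure cost? The forecaster pictured an intramolecular closure through a nearly planar, pericyclic-like arrangement. The forecaster reasoned that the azide chain stood ready beside N6. It expected the main cost to lie in bending the azide and in partly disturbing the pyridine ring at N6 and C2.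

Should the fused ring lie below the azide? The forecaster reasoned that closure would give up part of the pyridine stabilisation and the lone pair of N6. It expected a new sigma bond and the fused bicyclic system to pay that back. The methyl group beside N6 should favour the closure, and the amide group should not strongly oppose it. The forecaster concluded that the closure should run downhill.

How high is the saddle point? Energies are given in electronic energy at ωB97M-V/def2-TZVP//B3LYP-D3(BJ)/def2-SVP in the gas phase and a barrier is counted from the reactant at its lowest located minimum, unless something else is named. The calculation places it at a barrier of 19.7 kcal/mol at ωB97M-V/def2-TZVP//B3LYP-D3(BJ)/def2-SVP in the gas phase, in electronic energy, above the reactant at its lowest located minimum. The blind forecast of 21.0 kcal/mol for the barrier in electronic energy above the reactant at its lowest located minimum at ωB97M-V/def2-TZVP//B3LYP-D3(BJ)/def2-SVP in the gas phase lies 1.3 kcal/mol over the calculated value and counts as a hit.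

What happens to that figure when the motion of the nuclei enters? With the zero-point term comes a barrier of 19.2 kcal/mol at ωB97M-V/def2-TZVP//B3LYP-D3(BJ)/def2-SVP in the gas phase, in electronic energy with zero-point energy, above the reactant at its lowest located minimum. Enthalpy gives a barrier of 18.6 kcal/mol at ωB97M-V/def2-TZVP//B3LYP-D3(BJ)/def2-SVP in the gas phase, in enthalpy, above the reactant at its lowest located minimum. The harmonic free energy gives a barrier of 20.3 kcal/mol at ωB97M-V/def2-TZVP//B3LYP-D3(BJ)/def2-SVP in the gas phase, in free energy (harmonic, 1 atm), above the reactant at its lowest located minimum. Treating the low modes after Grimme gives a barrier of 20.0 kcal/mol at ωB97M-V/def2-TZVP//B3LYP-D3(BJ)/def2-SVP in the gas phase, in free energy (low modes after Grimme, 1 atm), above the reactant at its lowest located minimum.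

Does the reference state of the free energy matter here? The standard state of a free energy names the reference amount of substance, a pressure for a gas and a concentration for a dissolved species. On the molar footing the harmonic treatment yields a barrier of 20.3 kcal/mol at ωB97M-V/def2-TZVP//B3LYP-D3(BJ)/def2-SVP in the gas phase, in free energy (harmonic, 1 M), above the reactant at its lowest located minimum. The low-mode treatment on that footing yields a barrier of 20.0 kcal/mol at ωB97M-V/def2-TZVP//B3LYP-D3(BJ)/def2-SVP in the gas phase, in free energy (low modes after Grimme, 1 M), above the reactant at its lowest located minimum.

From where is the climb counted? The minimum at the reactant end of the path is a starting point of its own, and from it the count stands at a barrier of 19.7 kcal/mol at ωB97M-V/def2-TZVP//B3LYP-D3(BJ)/def2-SVP in the gas phase, in electronic energy, above the minimum at the reactant end of the path.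

Where does the step lead? The geometry level shows a 0.3 kcal/mol reaction energy at B3LYP-D3(BJ)/def2-SVP in the gas phase, in electronic energy, between the minima at the two ends of the path. The closure has a -4.9 kcal/mol reaction energy at ωB97M-V/def2-TZVP//B3LYP-D3(BJ)/def2-SVP in the gas phase, in electronic energy, between the minima at the two ends of the path. The step shows a -5.1 kcal/mol reaction energy at ωB97M-V/def2-TZVP//B3LYP-D3(BJ)/def2-SVP in the gas phase, in electronic energy, between the reactant and the product, each at its lowest located minimum. The blind forecast of -4.0 kcal/mol for the reaction energy in electronic energy between the reactant and the product, each at its lowest located minimum at ωB97M-V/def2-TZVP//B3LYP-D3(BJ)/def2-SVP in the gas phase lies 1.1 kcal/mol over the calculated value and counts as a hit.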